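Look at the reaction as drawn: `C[C:1]([CH:7]=[CH2:6])=[CH2:5].CN(C)C(=O)C[CH:2]=[O:4]>>CN(C)C(=O)C[C@@H:2]1[CH2:6][CH:7]=[C:1](C)[CH2:5][O:4]1`. C1 carries a methyl group and is bonded to C5, a methylene end, and to C7, which bears a single hydrogen and is bonded to C6, the other methylene end. In the other molecule, C2 is an aldehyde carbon with O4 double-bonded to it, and a methylene group links C2 to the dimethylamide group.

What has to change? Two bonds form, C6-C2 and C5-O4. Compare the two sides and you see the rest: C2-O4 drops to a single bond, C1-C5 drops to a single bond, C6-C7 drops to a single bond, and C7-C1 rises to a double bond. The product as drawn has a six-membered ring of O4, C2, C6, C7, C1 and C5, with the methyl group on C1 and the side chain bearing the dimethylamide group on C2.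

The step drawn here, read from left to right, is a hetero-Diels-Alder reaction of a diene with a heterodienophile.

The calculation locates an exo saddle point for this step, where the reacting atoms form a ring of six atoms. That saddle point and the minima on both sides were optimised at B3LYP-D3(BJ)/def2-SVP in the gas phase. Every other level you meet in this case is a single point on those same structures. So two questions stand open. How high is the barrier? And how far does that number differ from level to level, with the structures left as they are?

Energies are given in electronic energy at B3LYP-D3(BJ)/def2-SVP in the gas phase and a barrier is counted from the separated molecules, unless something else is named. Start with the level of the optimisation. The step carries an 18.1 kcal/mol barrier at B3LYP-D3(BJ)/def2-SVP in the gas phase, in electronic energy, above the separated molecules. Beside it stands a -29.2 kcal/mol reaction energy at B3LYP-D3(BJ)/def2-SVP in the gas phase, in electronic energy, between the separate, relaxed molecules of the two sides.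

What do you get with the dispersion term taken away? That level is B3LYP/def2-SVP. Here the step carries a 26.7 kcal/mol barrier at B3LYP/def2-SVP//B3LYP-D3(BJ)/def2-SVP in the gas phase, in electronic energy, above the separated molecules. Its reaction energy comes out as a -23.0 kcal/mol reaction energy at B3LYP/def2-SVP//B3LYP-D3(BJ)/def2-SVP in the gas phase, in electronic energy, between the separate, relaxed molecules of the two sides. At B3LYP-D3(BJ)/def2-SVP, in electronic energy, the D3(BJ) dispersion term lowers the barrier, counted from the separated molecules, by 8.6 kcal/mol.

Now keep the basis set and change the functional, which brings you to PBE0-D3(BJ)/def2-SVP. On the same geometries you get a 16.4 kcal/mol barrier at PBE0-D3(BJ)/def2-SVP//B3LYP-D3(BJ)/def2-SVP in the gas phase, in electronic energy, above the separated molecules. For the two sides of the step you read a -37.9 kcal/mol reaction energy at PBE0-D3(BJ)/def2-SVP//B3LYP-D3(BJ)/def2-SVP in the gas phase, in electronic energy, between the separate, relaxed molecules of the two sides. Against the level of the optimisation, going from B3LYP-D3(BJ)/def2-SVP to PBE0-D3(BJ)/def2-SVP//B3LYP-D3(BJ)/def2-SVP, in electronic energy in the gas phase, lowers the barrier, counted from the separated molecules, by 1.7 kcal/mol.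

The remaining level is M06-2X/def2-TZVP, which differs in functional and in basis set alike. What does it say of this saddle point? You find a 25.6 kcal/mol barrier at M06-2X/def2-TZVP//B3LYP-D3(BJ)/def2-SVP in the gas phase, in electronic energy, above the separated molecules. The two sides of the step stand at a -28.7 kcal/mol reaction energy at M06-2X/def2-TZVP//B3LYP-D3(BJ)/def2-SVP in the gas phase, in electronic energy, between the separate, relaxed molecules of the two sides. Set against the level of the optimisation once again, going from B3LYP-D3(BJ)/def2-SVP to M06-2X/def2-TZVP//B3LYP-D3(BJ)/def2-SVP, in electronic energy in the gas phase, raises the barrier, counted from the separated molecules, by 7.5 kcal/mol.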